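Which bonds have to change in `C/[C:4]([CH3:7])=[CH:3]/[CH:9]=[N:6]/c1cccc(C#N)c1>>C[C:4](=[CH2:7])/[CH:3]=[CH:9]\[NH:6]c1cccc(C#N)c1`, and what does the step come to?

H7-N6 has to form and H7-C7 has to break: H7 is bound to carbon C7 on the left and to nitrogen N6 on the right. The step drawn here, read from left to right, is a [1,5] sigmatropic shift of hydrogen from a methyl group, cis to the imine carbon and facing the lone pair of nitrogen, to the nitrogen of a 1-azadiene, giving a dienamine.

On the left stands the azadiene `CC(C)=C/C=N/c1cccc(C#N)c1`. Its nitrogen N6 is doubly bonded to the imine carbon C9, and its carbon-carbon double bond lies between C3 and C4. The hydrogen donor C7 is one of two methyl groups on C4. On the right stands the dienamine `[CH2:7]=[C:4](C)/[CH:3]=[CH:9]\[NH:6]c1cccc(C#N)c1`, an isomer of the azadiene in which N6 carries the former H7. Along the chain of N6, C9, C3, C4 and C7, the double bonds change places. C9-N6 drops to a single bond, and C3-C9 rises to a double bond. C4-C3 drops to a single bond, and C7-C4 rises to a double bond. C7 is a methylene end on the product side. C4 and N6 are drawn cis on the new double bond between C3 and C9. The substituent on N6 is a phenyl ring with a cyano group meta to the nitrogen.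

Everything here is at B3LYP-D3(BJ)/def2-SVP in the gas phase, the geometries and harmonic frequencies too; for both reaction energies the reactant side's energy is taken off the product side's: a difference between the reactant and the product, each at its lowest located minimum; in this class one molecule becomes another; each species counts as an ideal gas at 1 atm, 298.15 K. This step's reaction energy is 1.9 kcal/mol in electronic energy and 2.6 kcal/mol in free energy: a correction of +0.7 kcal/mol. Class aside, over 14,077 computed steps in which one molecule becomes another, none larger than 26 non-hydrogen atoms, the correction has a median of 0.0 kcal/mol, and four in five lie between -1.7 kcal/mol and +2.8 kcal/mol; so a step of no known class is estimated by its electronic reaction energy unchanged, with 2.8 kcal/mol as the margin. The 71 steps counted for this class have their median correction at +1.2 kcal/mol, and four in five of the corrections lie between +0.7 kcal/mol and +2.0 kcal/mol; this step's own correction lies at the lower end of that range. For a further step of the class: add 1.2 kcal/mol to its electronic reaction energy to obtain the one in free energy; margin 0.8 kcal/mol (how far that range reaches from its median); it is the correction's spread that the margin measures: how accurate the reaction energy is at this level is another matter. Worked on this step, the rule by the count of molecules keeps 1.9 kcal/mol; computed: 2.6 kcal/mol; 0.7 kcal/mol apart, inside the count's margin of 2.8 kcal/mol. By the class's median, 1.9 kcal/mol plus 1.2 kcal/mol, the estimate for this step is 3.1 kcal/mol: a gap of 0.5 kcal/mol to the computed 2.6 kcal/mol, inside the class's margin of 0.8 kcal/mol; on this step the class's rule is the closer of the two.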